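The question is which bonds change in `FC(F)(F)O[C@H:2]1[CH:6]=[CH:8][CH2:1]1>>FC(F)(F)O/[CH:2]=[CH:6]\[CH:8]=[CH2:1]`, and how high the calculation places the barrier of this step. On the left, C2 bears a trifluoromethoxy group, bonded through its oxygen, together with one hydrogen, and C2 is the stereocentre of the molecule as drawn. Its two ring neighbours are C6 and C1. C6 carries one hydrogen and is doubly bonded to C8, which also carries one hydrogen. C1 is a methylene carbon, bonded to C8 and to C2, and it closes a four-membered ring of C2, C6, C8 and C1. The three fluorines stand on the carbon beyond the oxygen. As drawn, from left to right, this step is an electrocyclic ring opening of a cyclobutene.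

The bond that breaks is C2-C1, the ring bond between the carbon that bears the oxygen and the methylene carbon. C2-C6 rises to a double bond. C8-C1 rises to a double bond. C6-C8 drops to a single bond. The carbon-oxygen bond at C2 stands unchanged as drawn, and the trifluoromethoxy group stays whole. The right side has the same atoms as the left, and the two molecules are isomers. The product `[CH2:1]=[CH:8]/[CH:6]=[CH:2]\OC(F)(F)F` is an open chain of four carbons: C2 now bears the oxygen and one hydrogen in a double bond to C6, C1 is a methylene end in a double bond to C8, and across C2-C6 the oxygen and C8 stand on the same side as drawn.

Electronic energies in the gas phase, barriers from the reactant at its lowest located minimum; both levels on geometries from B3LYP-D3(BJ)/def2-SVP. At M06-2X/def2-TZVP this step's barrier is 47.3 kcal/mol, at ωB97M-V/def2-TZVP 47.4 kcal/mol: a move by +0.1 kcal/mol. For that change the class's median is +0.3 kcal/mol over 208 steps computed alike; eight of ten lie between 0.0 kcal/mol and +0.9 kcal/mol; this step lies inside that span. The class's median move, +0.3 kcal/mol, is small: what counts on a next step of this class computed alike is the allowance: the barrier at M06-2X/def2-TZVP with the median added came within 0.6 kcal/mol of the barrier at ωB97M-V/def2-TZVP in eight of ten or more of these steps. For this step too the sum came within the allowance: 47.6 kcal/mol, 0.2 kcal/mol from its barrier at ωB97M-V/def2-TZVP.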